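`O=C[C:6]1([C:5](=O)[N:8]=[N+:2]=[N-:4])CC1>>[N:4]#[N:2].O=C[C:6]1([N:8]=[C:5]=O)CC1`

`O=[C:5]([N:8]=[N+:2]=[N-:4])[C:6]1(c2cc(F)cc(F)c2)CC1>>[N:4]#[N:2].O=[C:5]=[N:8][C:6]1(c2cc(F)cc(F)c2)CC1`

Read from left to right, both reactions drawn here are of one class: each is a Curtius rearrangement.

What stays the same in both reactions: an acyl azide on a cyclopropane ring. The carbonyl carbon C5 carries its oxygen and the azide chain N8, N2, N4, and C5 hangs on C6, a carbon of the three-membered ring. C6 has four bonds: to C5, to the two ring methylene carbons, and to the group that differs.

Bond changes, same for both members: C6-C5 breaks, N8-N2 breaks, and C6-N8 forms. So two bonds break and one forms. On top of that, C5-N8 rises to a double bond and N2-N4 becomes a triple bond.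

The one thing changed is the group on C6, which is a formyl group in the formyl member and a 3,5-difluorophenyl group in the 3,5-difluorophenyl member. Note for later: this group sits directly on a reacting atom. The group itself has no bond on the lists of changes. In the formyl group, the carbon bonded to C6 carries one hydrogen and a double-bonded oxygen. In the 3,5-difluorophenyl group, the ring carbon bonded to C6 has fluorine atoms at both meta positions.

Products: each reaction gives dinitrogen, from N2 and N4, plus an isocyanate with N8 standing between C6 and C5. The cyclopropane ring and the group on C6 come through untouched.

For either member a barrier is the height above the reactant at its lowest located minimum; two barriers that lie 1.0 kcal/mol or less apart count as too close to call; one set of geometries, from B3LYP-D3(BJ)/def2-SVP, serves both levels; the barriers are told in electronic energy, in the gas phase.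

At B3LYP-D3(BJ)/def2-SVP, the formyl member has a barrier of 40.3 kcal/mol and the 3,5-difluorophenyl member one of 38.5 kcal/mol; between the two lies a gap of 1.8 kcal/mol, the 3,5-difluorophenyl member being the lower.

The formyl member comes to a barrier of 34.1 kcal/mol at B3LYP-D3(BJ)/def2-TZVP, the 3,5-difluorophenyl member to one of 32.9 kcal/mol: the 3,5-difluorophenyl member has the lower one, by 1.2 kcal/mol.

The barriers move by -6.2 kcal/mol for the formyl member and by -5.6 kcal/mol for the 3,5-difluorophenyl member between B3LYP-D3(BJ)/def2-SVP and B3LYP-D3(BJ)/def2-TZVP; with its sign, as the 3,5-difluorophenyl member's barrier less the formyl member's, the gap reads -1.8 kcal/mol and then -1.2 kcal/mol: a move of 0.6 kcal/mol.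

Taking the counted pairs of the class together, 297 pairs of 203 reactions, a barrier's move has a median size of 5.7 kcal/mol, a gap's move one of 0.2 kcal/mol, and eight of ten gaps move by no more than 0.6 kcal/mol; of the 146 pairs whose gap is called at B3LYP-D3(BJ)/def2-SVP, the order is kept at B3LYP-D3(BJ)/def2-TZVP by 129, turned round by none and too close to call for 17; this pair is one of those counted.

With a further pair of the class in view, the gap at B3LYP-D3(BJ)/def2-SVP stands for the gap at B3LYP-D3(BJ)/def2-TZVP, give or take 0.6 kcal/mol in eight cases of ten; against a gap's 0.2 kcal/mol, a barrier's own median move is 5.7 kcal/mol: twice as much or more; what is counted is how the change of level carries through a pair, not the error of either level.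

This pair's own move of the gap, 0.6 kcal/mol, lies within the 0.6 kcal/mol of eight in ten; and the order stands: the lower barrier is the 3,5-difluorophenyl member's at B3LYP-D3(BJ)/def2-SVP and at B3LYP-D3(BJ)/def2-TZVP.

How often such an estimate holds was counted on some computed cases of the class; for further cases it may hold less often.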